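In `Br[C:2]([CH:4]=[C:9]=[O:1])=[O:3]` the bromine and the carbonyl oxygen O3 both sit on C2, and C4 links C2 to the ketene carbon C9, which bears O1. In `CS(=O)(=O)/[N:5]=[CH:8]/C` the imine nitrogen N5 carries the methylsulfonyl group, and the imine carbon C8 carries a methyl group and one hydrogen. The product is `CS(=O)(=O)[N:5]1[C:9](=[O:1])[CH:4]=[C:2](Br)[O:3][C@H:8]1C`. As drawn, from left to right, this step is a [4+2] cycloaddition of an alpha-oxoketene with an imine to a 2,3-dihydro-1,3-oxazin-4-one. The new bonds are O3-C8 and C9-N5. The product holds a six-membered ring. C2-C4 rises to a double bond. O3-C2, C4-C9 and C8-N5 each drop to a single bond.

The forecaster reasoned that the two ends, C9 and O3, were preorganized for bonding. It thought that C9 was so electrophilic that N5 would attack it readily. The forecaster judged that the electron-poor C8 would be a good partner for O3. It expected the sulfonyl group to raise the barrier somewhat and the bromine to have little effect. The forecaster pictured little distortion of the ketene at the saddle point. For the reaction energy, the forecaster reasoned that the ketene cumulene and the imine pi bond would be sacrificed for two strong new bonds. It argued that turning a ketene into an amide carbonyl would be a large gain in itself. It expected an enol ether double bond between C2 and C4 to be created as well.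

What follows is electronic energy at ωB97M-V/def2-TZVP on geometries from B3LYP-D3(BJ)/def2-SVP in the gas phase wherever nothing else is named, with each barrier counted from the separated molecules. The calculation gives the step a barrier of 3.2 kcal/mol in electronic energy above the separated molecules at ωB97M-V/def2-TZVP//B3LYP-D3(BJ)/def2-SVP in the gas phase. The blind forecast of 11.0 kcal/mol for the barrier in electronic energy above the separated molecules at ωB97M-V/def2-TZVP//B3LYP-D3(BJ)/def2-SVP in the gas phase was 7.8 kcal/mol too high. The next kind of energy brings a barrier of 4.5 kcal/mol in electronic energy with zero-point energy above the separated molecules at ωB97M-V/def2-TZVP//B3LYP-D3(BJ)/def2-SVP in the gas phase. Enthalpy comes next, with a barrier of 4.2 kcal/mol in enthalpy above the separated molecules at ωB97M-V/def2-TZVP//B3LYP-D3(BJ)/def2-SVP in the gas phase. Free energy then brings a barrier of 17.2 kcal/mol in free energy (harmonic, 1 atm) above the separated molecules at ωB97M-V/def2-TZVP//B3LYP-D3(BJ)/def2-SVP in the gas phase. The treatment of the low modes gives a barrier of 18.3 kcal/mol in free energy (low modes after Grimme, 1 atm) above the separated molecules at ωB97M-V/def2-TZVP//B3LYP-D3(BJ)/def2-SVP in the gas phase. For dissolved species the standard state of a free energy is a reference concentration, a mole per litre, in place of a reference pressure. With that standard state the step shows a barrier of 15.3 kcal/mol in free energy (harmonic, 1 M) above the separated molecules at ωB97M-V/def2-TZVP//B3LYP-D3(BJ)/def2-SVP in the gas phase. The low-mode treatment there gives a barrier of 16.4 kcal/mol in free energy (low modes after Grimme, 1 M) above the separated molecules at ωB97M-V/def2-TZVP//B3LYP-D3(BJ)/def2-SVP in the gas phase.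

The count can also begin at the complex of the two partners, the minimum at the reactant end of the path. From that minimum the step has a barrier of 10.0 kcal/mol in electronic energy above the complex of the two partners at ωB97M-V/def2-TZVP//B3LYP-D3(BJ)/def2-SVP in the gas phase. The same zero gives a barrier of 13.0 kcal/mol in free energy (harmonic, 1 M) above the complex of the two partners at ωB97M-V/def2-TZVP//B3LYP-D3(BJ)/def2-SVP in the gas phase. Counted from the complex of the two partners the barrier in electronic energy at B3LYP-D3(BJ)/def2-SVP in the gas phase is 9.8 kcal/mol higher than counted from the separated molecules. Keep basis-set superposition in mind: with a double-zeta basis, partners that sit close use each other's basis functions, so the complex and the saddle point both come out a few kcal/mol too low relative to the separated molecules.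

The path leads to the product. The step has a -17.4 kcal/mol reaction energy in electronic energy between the minima at the two ends of the path at B3LYP-D3(BJ)/def2-SVP in the gas phase. The path shows a -16.4 kcal/mol reaction energy in electronic energy between the minima at the two ends of the path at ωB97M-V/def2-TZVP//B3LYP-D3(BJ)/def2-SVP in the gas phase. The reaction has a -23.4 kcal/mol reaction energy in electronic energy between the separate, relaxed molecules of the two sides at ωB97M-V/def2-TZVP//B3LYP-D3(BJ)/def2-SVP in the gas phase. The blind forecast of -33.0 kcal/mol for the reaction energy in electronic energy between the separate, relaxed molecules of the two sides at ωB97M-V/def2-TZVP//B3LYP-D3(BJ)/def2-SVP in the gas phase was 9.6 kcal/mol too low.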